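On the left of `COc1ccc([C:3]2=[CH:5][CH:6]=[CH:4][C@@H:1]2[SiH3:2])cc1>>COc1ccc([C@@:3]2([SiH3:2])[CH:5]=[CH:6][CH:4]=[CH:1]2)cc1`, a silyl group and one hydrogen sit on C1, the only saturated carbon of the ring, and a para-methoxyphenyl group sits on the neighbouring C3. As drawn, from left to right, this step is a [1,5]-sigmatropic shift of a silyl group around a cyclopentadiene ring.

The reactant `COc1ccc([C:3]2=[CH:5][CH:6]=[CH:4][C@@H:1]2[SiH3:2])cc1` has a five-membered carbon ring, and its atoms run C1, C3, C5, C6, C4 and back to C1. Its two ring double bonds are C3-C5 and C6-C4, and C1 is joined by single bonds to C3 and to C4. C3 carries no hydrogen: its one substituent is the benzene ring, which bears a methoxy group in the para position. C5, C6 and C4 each carry one hydrogen and no other group. The neighbours of C1 are therefore C3, with the aryl group, and C4, with a hydrogen. The neighbours of C3 are C1, with the silyl group, and C5, with a hydrogen. The silicon atom Si2 carries three hydrogens in both structures.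

The product `COc1ccc([C:3]2([SiH3:2])[CH:5]=[CH:6][CH:4]=[CH:1]2)cc1` again has a five-membered carbon ring, and the saturated ring carbon is now C3. This atom bears both the silyl group and the para-methoxyphenyl group, while C1 keeps its hydrogen and carries no other group. Reactant and product are isomers. At silicon, one bond forms and one breaks: Si2-C3 forms and Si2-C1 breaks. C1 and C3 are directly bonded in both structures, so the silyl group passes between two adjacent ring carbons. In the ring, the double bonds change places. C1-C4 rises to a double bond and C5-C6 rises to a double bond, whereas C3-C5 drops to a single bond and C6-C4 drops to a single bond. No bond between ring carbons breaks, and the aryl group stays on C3. The atom that receives silicon thus carries the aryl group, and the atom that gives silicon up carries a hydrogen.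

At B3LYP-D3(BJ)/def2-SVP in the gas phase: electronic energies, counted from the minimum at the reactant end of the path; a bond's progress is the share made of its change in Wiberg bond order between the path's two ends. This step's barrier is 17.1 kcal/mol and its reaction energy +7.9 kcal/mol. The saddle point has Si2-C3 at 2.16 Å (bond order 0.41) and Si2-C1 at 2.18 Å (bond order 0.41). On the mean the two forming and breaking bonds have come 53% of their way at the saddle point; the 152 steps of its class computed alike show a median of 51%, eight of ten between 49% and 54%: this step lies at the upper edge of that span, within a point of its end. These steps split at their median reaction energy, +1.4 kcal/mol: the half with the lower reaction energies has its saddle points at a median of 50%, the other half at 52%: in this class the bonds have come less far at the saddle points of the steps with the lower reaction energies; this step is of the half with the higher reaction energies. Taken class by class, 87 classes computed alike: the classes' saddle points lie at a median of 27% in the third with the most downhill median reaction energies (-107.9 kcal/mol to -31.5 kcal/mol), 39% in the middle third, 51% in the third at the uphill end (-9.5 kcal/mol to +39.7 kcal/mol); this step's class, at +1.4 kcal/mol, belongs to the last third; for related steps textbooks know this direction, the more downhill the earlier the saddle point, as the Hammond postulate. Within 3 points of the median of this step's class: there lie eight of ten or more of its steps, and so much a next step of the class has to allow for; less far the lower that next step's reaction energy.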